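The groups around the reacting atoms can be read from the reaction as drawn: `c1([c:5](c(/c1=N\[C@H](C)C(C)(C)C)=O)[O-:3])NC(c1ccc(C#N)cc1)=O.[CH3:7][Br:9]>>C(#N)c1ccc(cc1)C(Nc1/c(c(=O)[c:5]1[O:3][CH3:7])=N/[C@@H](C(C)(C)C)C)=O.[Br-:9]`. The substrate holds a four-membered ring of carbons: one ring carbon bears a doubly bonded nitrogen, the next bears an amide nitrogen, and another is a carbonyl carbon. The remaining ring carbon is C5, which sits between the amide-bearing carbon and the carbonyl carbon and carries O3, the atom with the negative charge. In the bromomethane, C7 bears three hydrogens and Br9. Between the two sides of the reaction, the O3-C7 bond forms and the C7-Br9 bond breaks. In the products, O3 carries the methyl group and Br9 is a bromide anion. In kind, the step is a displacement of halide from an alkyl halide by an aryloxide.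

How high is the saddle point between these two sides, and does the answer depend on the kind of energy quoted? Here, gas-phase electronic energy is meant, measured from the separated molecules, if nothing else is said. The source of geometries and energies is a neural network potential, OrbMol v2. On this convention the step has a barrier of 11.5 kcal/mol above the isolated molecules, in electronic energy. The barrier is that of one initial conformer.

What happens to this number when the bare electronic energy gives way to free energy? The treatment of low modes after Grimme places the entropy of each vibration between that of a harmonic oscillator and that of a free rotor, closer to the rotor the softer the vibration, while zero-point energy and enthalpy stay harmonic. For this step, in free energy (low modes treated after Grimme, 1 atm and 298 K), the barrier counted from the isolated molecules is 12.1 kcal/mol above its value in electronic energy. The step then shows a barrier of 23.6 kcal/mol above the separated molecules, in free energy.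

From where is the barrier counted? The pair that the two partners form offers a second reference, and the same saddle point then has a barrier of 19.8 kcal/mol above the two partners' complex, in electronic energy. Set side by side, from the complex of the two partners the electronic barrier is 8.3 kcal/mol higher than from the separate molecules. The free-energy counterpart is a barrier of 21.1 kcal/mol above the partners' complex, in free energy. The potential imitates ωB97M-V in def2-TZVPD.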